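The 4-pyridyl member: `c1cc(C/[C:5](=[O+:1]/[O-:6])[CH2:7]c2ccncc2)ccn1>>c1cc(C/[C:5]([O:1][OH:6])=[CH:7]/c2ccncc2)ccn1`

The acetoxymethyl member: `CC(=O)OCC/[C:5]([CH2:7]COC(C)=O)=[O+:1]/[O-:6]>>CC(=O)OCC/[C:5](=[CH:7]/COC(C)=O)[O:1][OH:6]`

The two reactions drawn here belong to one class: read from left to right, each is a 1,4-shift of a hydrogen from the syn alkyl group of a carbonyl oxide to its end oxygen.

The change between the two structures is the group on C7, repeated on the other arm of C5: a pyridine ring, joined through the carbon opposite its nitrogen, in the 4-pyridyl member, and an acetoxymethyl group in the acetoxymethyl member, where a methylene links C7 to the ester oxygen of an acetate. That group sits directly on a reacting atom: C7 is the carbon that gives up H7.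

Each reactant is a carbonyl oxide. C5 is double-bonded to O1, O1 carries the formal plus charge, and the end oxygen O6 carries the formal minus charge. C5 also holds two arms, C7 and an unlabelled methylene, and that methylene bears the same group again.

The bond changes are the same in both reactions. H7-C7 breaks and H7-O6 forms. C7-C5 rises to a double bond, and C5-O1 drops to a single bond. O1 and O6 stay bonded to each other, and the formal charges are gone from the drawn product.

Each product is a neutral vinyl hydroperoxide. C5 holds the peroxide chain through O1, with the former H7 now on O6, and C7 keeps its group and one hydrogen. The unlabelled arm on C5 stays as drawn in the reactant.

The two barriers have the same kind of zero: the reactant at its lowest located minimum; electronic energy and the level B3LYP-D3(BJ)/def2-SVP apply to every barrier here; at 1.0 kcal/mol or less a gap counts as too close to call; the energies in both media rest on the geometries optimised in the gas phase. In the gas phase, the 4-pyridyl member has a barrier of 18.7 kcal/mol and the acetoxymethyl member one of 17.3 kcal/mol: the two lie 1.4 kcal/mol apart, and the acetoxymethyl member has the lower barrier. The barriers in a conductor-like polarizable continuum model of acetonitrile are 20.9 kcal/mol for the 4-pyridyl member and 19.5 kcal/mol for the acetoxymethyl member, a gap of 1.4 kcal/mol with the acetoxymethyl member as the lower. Set against the gas phase, the conductor-like model of acetonitrile moves the 4-pyridyl member's barrier by +2.2 kcal/mol and the acetoxymethyl member's by +2.2 kcal/mol: taken as the acetoxymethyl member's barrier less the 4-pyridyl member's, the gap is -1.4 kcal/mol before the change and after, the same to the tenth. Among 82 counted pairs that 38 reactions of the class form, by size, the median move is 2.2 kcal/mol for a barrier and 0.9 kcal/mol for a gap, and eight gaps of ten move by 1.9 kcal/mol or less; among the 54 pairs with a called gap in the gas phase the order is the same in the conductor-like model of acetonitrile for 46, the other way round for 1 and too close to call for 7; this pair is among those counted. If a further pair of this class is in question, the gap in the gas phase stands for the gap in the conductor-like model of acetonitrile, give or take 1.9 kcal/mol in eight cases of ten; a single barrier is another matter: its median move, 2.2 kcal/mol, is at least twice the gap's, 0.9 kcal/mol; how true the continuum model is lies outside these numbers. This pair's own move of the gap, 0.0 kcal/mol, lies within the 1.9 kcal/mol that covers eight cases of ten; the acetoxymethyl member has the lower barrier in the gas phase and in the conductor-like model of acetonitrile alike: the order holds.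

How often such an estimate holds was counted on some computed cases of the class; for further cases it may hold less often.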